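A forecaster working blind had the structures, the bonds that change, the level and the medium before it, and no number of the calculation. The step as drawn is `CC(C)(C)O/[C:9]([CH:3]=[CH2:10])=[CH:2]/[CH:5]=[CH:7]\[CH3:6]>>CC(C)(C)O[C:9](=[CH:3]/[CH3:10])/[CH:2]=[CH:5]\[CH:7]=[CH2:6]`. As drawn, from left to right, this step is a [1,7]-sigmatropic hydrogen shift.

In the reactant the tert-butoxy group stands on C9, which is double-bonded to C2 and carries the vinyl unit of C3 and C10. From C2 the chain runs on through C5 and C7 to the methyl carbon C6, and H6 sits on that methyl carbon. As drawn, H6-C6 breaks and H6-C10 forms. The hydrogen thereby passes from one end of the carbon chain to the other. In the same step C6-C7, C5-C2 and C9-C3 each rise to a double bond, while C7-C5, C2-C9 and C3-C10 each drop to a single bond.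

From these structures the forecaster reasoned that reactant and product differ only in the direction of conjugation at the alkoxy carbon, toward the vinyl end or toward the methyl end. The forecaster concluded that the step should be nearly thermoneutral. A nearly thermoneutral hydrogen transfer should have an essentially symmetric transition state, with H6 roughly equidistant from C6 and C10. The forecaster expected each partial bond to be stretched well beyond a normal carbon-hydrogen bond and still far from broken. It guessed one common length for H6-C6 and H6-C10. The forecaster reasoned that C6 and C10 should bear radical-like character equally well, and that the transition state should be central. For the barrier the forecaster pictured the chain coiled into a helix with H6 bridging the two ends. It reasoned that the coil should allow good orbital overlap, and that freezing the chain in that shape should add to the free energy barrier. It guessed one figure for that barrier.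

Now the computed structures. The transition state has a single imaginary frequency of 1491i cm-1. The bond to be broken starts from H6-C6 at 1.11 Å at the reactant end of the path. The optimised geometry then has H6-C6 at 1.37 Å at the transition state. The forecast of 1.40 Å for H6-C6 was 0.03 Å too long, which counts as a hit. On the receiving side, the same structure has H6-C10 at 1.38 Å. The forecast of 1.40 Å for H6-C10 was 0.02 Å too long, which counts as a hit. The path closes on H6-C10 at 1.11 Å at the product end of the path.

Charges are IAO charges and bond orders are Wiberg bond orders in the IAO basis, at B3LYP-D3(BJ)/def2-SVP. On C6 the calculation has -0.38 e on C6 at the reactant end of the path and -0.33 e on C6 at the transition state. C10 carries -0.28 e on C10 at the reactant end of the path and -0.33 e on C10 at the transition state, and H6 carries 0.14 e on H6 at the reactant end of the path and 0.15 e on H6 at the transition state. The bonds drawn single in the reactant show a C6-C7 bond order of 1.37, a C5-C2 bond order of 1.43 and a C9-C3 bond order of 1.40. Those drawn double in the reactant show a C7-C5 bond order of 1.44, a C2-C9 bond order of 1.36 and a C3-C10 bond order of 1.37. For the hydrogen itself the values are an H6-C10 bond order of 0.45 and an H6-C6 bond order of 0.46. H6-C10 has covered 48% of the way to its product bond order, and H6-C6 has covered 51% of the way to its product bond order. The two forming and breaking bonds have made 50% of their change in bond order on average. On the shape of the saddle, the blind forecast that the transition state would be central holds: this is a central transition state. At the transition state, H6-C6 and H6-C10 are about equally far along, and the path has a single stage. H6-C10 makes up 50% of the stretching of the two forming and breaking bonds in the imaginary mode, and H6-C6 makes up 50% of the stretching of the two forming and breaking bonds in the imaginary mode.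

The energies remain. The level is ωB97X-D/def2-TZVP//B3LYP-D3(BJ)/def2-SVP in the gas phase and the energies are given in free energy (harmonic, 1 atm), unless something else is named; a barrier is counted from the reactant at its lowest located minimum. For the overall step the calculation has a reaction energy in free energy (harmonic, 1 atm) between the separate, relaxed molecules of the two sides at ωB97X-D/def2-TZVP//B3LYP-D3(BJ)/def2-SVP in the gas phase that comes to 1.8 kcal/mol. The climb to the transition state comes out as a barrier in free energy (harmonic, 1 atm) above the reactant at its lowest located minimum at ωB97X-D/def2-TZVP//B3LYP-D3(BJ)/def2-SVP in the gas phase that comes to 26.0 kcal/mol. The blind forecast of 25.0 kcal/mol for the barrier in free energy (harmonic, 1 atm) above the reactant at its lowest located minimum at ωB97X-D/def2-TZVP//B3LYP-D3(BJ)/def2-SVP in the gas phase was 1.0 kcal/mol too low, which counts as a hit.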